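The step is drawn as `CC(=O)[N-:9][N+:7](C)=[CH2:5].CC(=O)[C:6]#[CH:8]>>CC(=O)[N:9]1[N:7](C)[CH2:5][C:6](C(C)=O)=[CH:8]1`. The step drawn here, read from left to right, is a 1,3-dipolar cycloaddition of an azomethine imine to an alkyne.

Two bonds have to be made, C5-C6 and N9-C8, and no bond is broken; C5-N7 drops to a single bond, and C6-C8, a triple bond in the alkyne, drops to a double bond. The azomethine imine `[CH2:5]=[N+:7](C)[N-:9]C(C)=O` holds an open chain of three atoms: C5, N7 and N9. C5 is a methylene end, joined to N7 by a double bond. N7 carries the formal positive charge and a methyl group, and N9 carries the formal negative charge and an acetyl group. The alkyne `[CH:8]#[C:6]C(C)=O` has C6 as its internal carbon, bearing an acetyl group, and C8 as its terminal carbon, bearing one hydrogen. In the product `CC(=O)[C:6]1=[CH:8][N:9](C(C)=O)[N:7](C)[CH2:5]1`, the atoms N9, N7, C5, C6 and C8 make up a five-membered ring. Each nitrogen of that ring has three single bonds and no formal charge.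

The zero of every barrier is the separated molecules; the barriers told here are electronic energies, all at B3LYP-D3(BJ)/def2-SVP; every structure stays as optimised in the gas phase; a solvent model changes the energy alone. The barrier of this step is 2.0 kcal/mol in the gas phase, 3.0 kcal/mol in a conductor-like polarizable continuum model of toluene; that makes a shift of +1.0 kcal/mol. Among the steps counted for the class, 187 in all, the shifts centre on a median of +1.7 kcal/mol, with eight of ten inside +1.0 kcal/mol to +3.0 kcal/mol; this step belongs to those counted and lies at the lower edge of that span. As for a further step of this class, to get the barrier in the conductor-like model of toluene, add 1.7 kcal/mol to the one in the gas phase, plus or minus 1.3 kcal/mol, the span's greatest distance from the median; such a margin leaves the continuum model's own error aside; more than half of the median shift is margin here (1.3 kcal/mol of 1.7 kcal/mol): the direction carries to a further step, the size much less so. Worked through for this step, 2.0 kcal/mol plus 1.7 kcal/mol equals 3.7 kcal/mol, and the calculation in the conductor-like model of toluene has 3.0 kcal/mol; the gap, 0.7 kcal/mol, lies inside the margin; the barrier in the gas phase, left as it is, lies 1.0 kcal/mol from the value computed in the conductor-like model of toluene.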